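Which bonds have to be made and broken in `CC[C:8](CC)([CH2:2]C(F)(F)F)[S@:3](C)=[O:6]>>CC[C:8](CC)=[CH:2]C(F)(F)F.C[S:3][OH:6]`?

H2-O6 has to form, while H2-C2 and C8-S3 have to break. As drawn, from left to right, this step is a sulfoxide syn elimination.

Let us go through the drawing one molecule at a time, beginning with the reactant, `CC[C:8](CC)([CH2:2]C(F)(F)F)[S@:3](C)=[O:6]`. Its sulfur, S3, carries a methyl group, the oxygen O6 and the carbon C8. The sulfur-oxygen link is drawn as a double bond, and the drawing fixes the configuration at S3. C8 carries two ethyl groups alongside S3 and C2. C2 is a methylene carbon, with H2 as one of its two hydrogens, and it bears a trifluoromethyl group.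

Now the product side, which holds two separate molecules. The first is the alkene `CC[C:8](=[CH:2]C(F)(F)F)CC`, where C2-C8 rises to a double bond. One end of that double bond is C8 with its two ethyl groups; the other is C2 with one hydrogen and the trifluoromethyl group. The second molecule is `C[S:3][OH:6]`. Here S3 bears the methyl group and a single bond to O6, and O6 carries the former H2. S3 has no configuration marked in this drawing.

Each reaction energy is taken between the separate, relaxed molecules of the two sides; the geometries come from B3LYP-D3(BJ)/def2-SVP and stay the same at both levels; all energies are electronic energies in the gas phase. This step's reaction energy reads 14.3 kcal/mol at M06-2X/def2-TZVP and 15.7 kcal/mol at ωB97M-V/def2-TZVP: the reaction energy shifts by +1.4 kcal/mol. Within the class, over 121 counted steps, the shift has its median at +1.9 kcal/mol; +1.5 kcal/mol to +2.4 kcal/mol holds eight of ten; this step, not one of those counted, lies under that span. For a further step in this class, its reaction energy at M06-2X/def2-TZVP plus 1.9 kcal/mol stands for the one at ωB97M-V/def2-TZVP; 0.5 kcal/mol is the margin (how far that span reaches from its median); what the margin covers is the shift's spread among the counted steps, not the error of either level. For this step the rule yields 14.3 kcal/mol plus 1.9 kcal/mol, that is 16.2 kcal/mol; the value computed at ωB97M-V/def2-TZVP is 15.7 kcal/mol, a gap of 0.5 kcal/mol, inside the margin; taken over unchanged, the value at M06-2X/def2-TZVP would lie 1.4 kcal/mol from the one at ωB97M-V/def2-TZVP; since the margin is the span's longer side, a step beyond the end nearer the median can still lie inside it.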